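`[CoH:4]<-1(<-[C-:2]#[O+])(<-[C-]#[O+])(<-[CH:5](=[CH2:3]1)CNc1nn2c(nc(C(F)(F)F)cc2=O)s1)<-[C-]#[O+]`

We begin with what stays the same on both sides: the pair of fused rings with its trifluoromethyl group, tied through an aminomethyl chain to C5, comes through the step untouched. Let us put the whole step on the board: `[CoH:4]<-1(<-[C-:2]#[O+])(<-[C-]#[O+])(<-[CH:5](=[CH2:3]1)CNc1nn2c(nc(C(F)(F)F)cc2=O)s1)<-[C-]#[O+]>>[Co:4](<-[C-:2]#[O+])(<-[C-]#[O+])(<-[C-]#[O+])[CH2:3][CH2:5]CNc1nn2c(cc(nc2s1)C(F)(F)F)=O`. Arrows mark atoms through which ligands lend electrons to the metal, and neighbouring carbons with arrows are held side-on as one unit. Now we read the metal. In the starting complex Co4 holds three carbon monoxide ligands. Co4 also carries H4 and the alkene made of C5 and C3, and the chain hangs from C5. What happens here is a hydride shift from cobalt to the inner carbon of a bound alkene. C5-H4 forms, and Co4-H4 and Co4-C5 pass into an agostic contact. C3 stays on Co4 and ends as the carbon of an alkyl group. This is a single step of the cycle, from a complex taken as formed. The drawing leaves us several questions, and we take them in turn. How does the alkene sit before H4 moves? The alkene starts lined up with the bond from Co4 to H4. Where does C2 stand relative to H4? At the start C2 stands opposite H4 on Co4, and at the end it stands beside H4. What spin state do we assign? The complex was taken as a singlet at all three points. How many ligand arrangements do we have in hand? One arrangement of the ligands was computed. What about the remaining functional groups on the chain and the rings? No other reactive group of the molecule was tested. Before we draw any geometry, we note our source. OrbMol v2 (a neural network potential) yielded the energies and geometries; OrbMol v2 imitates ωB97M-V/def2-TZVPD, and a small network trained at that level on like steps corrected energies and geometries alike. Let us follow the metal first. Co4-H4 is 1.48 Å at the outset, 1.50 Å at the top and 1.76 Å at the finish. Co4-C5 moves from 2.22 Å at the outset to 2.13 Å at the top and to 2.23 Å at the finish. Now we turn to the carbon framework. At the outset C5-C3 is 1.36 Å, at the top 1.40 Å, at the finish 1.51 Å. Co4-C3 is 2.08 Å at the top and 1.96 Å at the finish. Next we follow the new bond. At the top C5-H4 is 1.61 Å, at the finish 1.17 Å. We also sketch the angles of the moving hydrogen. The angle C3-Co4-H4 is 88° at the top. At the top the angle Co4-H4-C5 comes to 87°. Does H4 leave the metal once it sits on C5? At the end H4 and C5 are held by Co4 in an agostic contact, which the drawing leaves out. Now we write the energies beside the geometries. Barriers are counted from the starting minimum, as gas-phase electronic energy. The path passes over a saddle point 3.2 kcal/mol above the start. The barrier is that of one initial conformer. The end lies 3.9 kcal/mol below the start. The finish then faces an activation barrier of 7.1 kcal/mol for the way back. We add one last note on the board. The electronic energies include no zero-point energy, and a hydrogen moves in this step.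

The calculation did not choose which carbon ends on cobalt; the drawing set it.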